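The two reactions differ at a single position, and the drawn structures show where it lies. In the ring `O=c1o[cH:6][cH:8][cH:7][c:4]1C(F)(F)F`, C4 carries the trifluoromethyl group and stands next to the carbonyl carbon, while C6 is bonded to the ring oxygen. The alkyne `CO[C:5]#[C:3]C` has a methyl group on C3 and a methoxy group on C5. Its counterpart `CS[C:5]#[C:3]C` has a methylthio group on C5 and is otherwise alike. The reaction as drawn, `O=c1o[cH:6][cH:8][cH:7][c:4]1C(F)(F)F.CO[C:5]#[C:3]C>>CO[C:5]1=[C:3](C)[C@:4]2(C(F)(F)F)C(=O)O[C@H:6]1[CH:8]=[CH:7]2`, forms C4-C3 and C6-C5. The one change therefore stands directly on an atom that gains a bond.

From the structures one would expect the ring to act as the electron-poor partner and the alkyne as the electron-rich one. The forecaster reasoned that the barrier would hang mostly on how high the group on C5 pushes the filled alkyne orbital toward the empty orbital of the ring. The lone pair of sulfur should lie above that of oxygen, and that should place the filled orbital of the methylthio alkyne higher as well. The forecaster judged that the tighter overlap of oxygen would partly offset this. The forecaster expected the methylthio member to have the lower barrier.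

In what follows, energies are given in electronic energy at ωB97M-V/def2-TZVP//B3LYP-D3(BJ)/def2-SVP in the gas phase, unless something else is named, and a barrier is counted from the separated molecules. The blind forecast that the methylthio member would have the lower barrier holds: the barrier in electronic energy above the separated molecules at ωB97M-V/def2-TZVP//B3LYP-D3(BJ)/def2-SVP in the gas phase for the methoxy member, 23.6 kcal/mol, is higher than that for the methylthio member, 22.3 kcal/mol. In the calculation, the barrier in electronic energy above the separated molecules at ωB97M-V/def2-TZVP//B3LYP-D3(BJ)/def2-SVP in the gas phase of the methylthio member lies 1.3 kcal/mol below that of the methoxy member. For the size of that gap, the blind forecast of 2.0 kcal/mol for the gap by which the methylthio member would lie below the other, both barriers taken in electronic energy above the separated molecules at ωB97M-V/def2-TZVP//B3LYP-D3(BJ)/def2-SVP in the gas phase, came out 0.7 kcal/mol too large, which counts as a hit.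

The transition states come next, and by bond order is meant the Wiberg bond order in the IAO basis, by charge the IAO charge, at B3LYP-D3(BJ)/def2-SVP. The transition state is early in both members. The varied group stands on C5, and the bond that C5 receives is C6-C5. For this bond, C6-C5 at the transition state of the methoxy member, 1.78 Å, is shorter than that bond at the transition state of the methylthio member, 2.09 Å. The other new bond joins C3 to C4. Here, C4-C3 at the transition state of the methylthio member, 2.45 Å, is shorter than that bond at the transition state of the methoxy member, 3.06 Å. Inside each structure the two new bonds can then be set side by side. C4-C3 at the transition state of the methoxy member, 3.06 Å, is longer than C6-C5, 1.78 Å, and at the transition state of the methoxy member, C4-C3 is less advanced than C6-C5. C6-C5 at the transition state of the methylthio member, 2.09 Å, is shorter than C4-C3, 2.45 Å.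

On C5 itself, the atom that carries the group, the charge on C5 at the transition state of the methoxy member, 0.13 e, is more positive than that at the transition state of the methylthio member, -0.22 e. For the remaining reacting carbons, the two members are about the same in the charge on C4, the charge on C6 and the charge on C3, all at the transition state. At the product end of the step, the reaction energy in electronic energy between the separate, relaxed molecules of the two sides at ωB97M-V/def2-TZVP//B3LYP-D3(BJ)/def2-SVP in the gas phase for the methylthio member, -39.1 kcal/mol, is higher than that for the methoxy member, -45.4 kcal/mol. Beside the barriers above stands a second pair: the barrier in electronic energy above the separated molecules at B3LYP-D3(BJ)/def2-SVP in the gas phase for the methoxy member, 15.8 kcal/mol, is lower than that for the methylthio member, 17.1 kcal/mol.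

Does the C4-C3 distance go along with the barrier here?

In this pair the lower barrier in electronic energy above the separated molecules at ωB97M-V/def2-TZVP//B3LYP-D3(BJ)/def2-SVP in the gas phase goes with the shorter C4-C3 distance at the transition state.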